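Which way round does the azide add to the alkene, and how high is the barrier for each orientation?

Let us start with the drawings. In `N#CC[N:1]=[N+:7]=[N-:6]` the cyanomethyl group sits on N1, N7 is the middle nitrogen, and N6 is the bare terminal nitrogen. In `CCO[C:4](C)=[CH2:9]` the double bond runs from C4 to C9: C4 carries an ethoxy group and a methyl group, while C9 is a plain methylene end.

Each of the two ends of the azide, N1 and N6, must find one end of the alkene, and that leaves exactly two ways to close a ring. On the path named substituted carbon at terminal nitrogen, N1-C9 and N6-C4 form, as in `N#CC[N:1]=[N+:7]=[N-:6].CCO[C:4](C)=[CH2:9]>>CCO[C@@:4]1(C)[N:6]=[N:7][N:1](CC#N)[CH2:9]1`, and the ring of `CCO[C@:4]1(C)[CH2:9][N:1](CC#N)[N:7]=[N:6]1` runs N1, N7, N6, C4, C9. On the path named substituted carbon at substituted nitrogen, N1-C4 and N6-C9 form, as in `N#CC[N:1]=[N+:7]=[N-:6].CCO[C:4](C)=[CH2:9]>>CCO[C@@:4]1(C)[N:1](CC#N)[N:7]=[N:6][CH2:9]1`, and the ring of `CCO[C@:4]1(C)[CH2:9][N:6]=[N:7][N:1]1CC#N` runs N1, N7, N6, C9, C4. Both paths share the rest of the bookkeeping: two bonds form, C4-C9 drops to a single bond, N1-N7 drops to a single bond, and the reacting atoms form a ring of five atoms at the transition state.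

What should one expect from the structures alone? The forecaster reasoned that the ethoxy oxygen would push electron density onto C9 and leave C4 able to carry positive charge. It thought that the cyano group would pull density from the azide. The forecaster reasoned that N6 should be the electrophilic end of the azide and that N1 should be the more nucleophilic end. One would then expect N6 to bond to C9 and N1 to close onto C4. The other orientation was thought to pair electrophile with electrophile and nucleophile with nucleophile. The forecaster expected that the substituted carbon at substituted nitrogen path would have the lower barrier. It also guessed how wide the gap between the two barriers would be.

Unless something else is named, an energy here is an electronic energy at ωB97M-V/def2-TZVP on geometries from B3LYP-D3(BJ)/def2-SVP in the gas phase, and a barrier is counted from the separated molecules. The blind forecast that the substituted carbon at substituted nitrogen path would have the lower barrier holds: the barrier in electronic energy above the separated molecules at ωB97M-V/def2-TZVP//B3LYP-D3(BJ)/def2-SVP in the gas phase on the substituted carbon at terminal nitrogen path, 23.3 kcal/mol, is higher than that on the substituted carbon at substituted nitrogen path, 17.3 kcal/mol. On the width of the separation, the blind forecast of 4.0 kcal/mol for the gap by which the substituted carbon at substituted nitrogen path would lie below the other, both barriers taken in electronic energy above the separated molecules at ωB97M-V/def2-TZVP//B3LYP-D3(BJ)/def2-SVP in the gas phase, came out 2.0 kcal/mol too small, which counts as a hit.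

In the calculation, the barrier in electronic energy above the separated molecules at ωB97M-V/def2-TZVP//B3LYP-D3(BJ)/def2-SVP in the gas phase of the substituted carbon at substituted nitrogen path lies 6.0 kcal/mol below that of the substituted carbon at terminal nitrogen path. The substituted carbon at substituted nitrogen path is favoured over the substituted carbon at terminal nitrogen path, of the paths computed. For comparison, the barrier in electronic energy above the separated molecules at B3LYP-D3(BJ)/def2-SVP in the gas phase on the substituted carbon at terminal nitrogen path, 16.2 kcal/mol, is higher than that on the substituted carbon at substituted nitrogen path, 9.5 kcal/mol. Turning to the products, the reaction energy in electronic energy between the separate, relaxed molecules of the two sides at ωB97M-V/def2-TZVP//B3LYP-D3(BJ)/def2-SVP in the gas phase on the substituted carbon at substituted nitrogen path, -33.1 kcal/mol, is lower than that on the substituted carbon at terminal nitrogen path, -31.5 kcal/mol.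

Next comes the question of what the two transition states look like, starting with the conventions for bonds and charges. Bond orders are Wiberg bond orders in the IAO basis and charges are IAO charges, at B3LYP-D3(BJ)/def2-SVP. How far have the bonds come? The transition state is early in both paths. The two paths are about the same in the mean share of their change in bond order that the two forming bonds have made and the charge on N6, all at the transition state.

What differs is the balance between the two new bonds, N1-C9 against N6-C4 on one path and N1-C4 against N6-C9 on the other. The synchronicity at the transition state of the substituted carbon at substituted nitrogen path, 0.64, is smaller than that at the transition state of the substituted carbon at terminal nitrogen path, 0.98. N6-C9 is further along than N1-C4 at the transition state of the substituted carbon at substituted nitrogen path.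

Now the atoms of the old double bond, taken path by path. The calculation assigns a charge of 0.22 e on C4 at the transition state of the substituted carbon at terminal nitrogen path and a charge of -0.31 e on C9. For the other orientation it assigns a charge of 0.28 e on C4 at the transition state of the substituted carbon at substituted nitrogen path and a charge of -0.35 e on C9.

One atom is left, the nitrogen that carries the cyanomethyl group. The charge on N1 at the transition state of the substituted carbon at substituted nitrogen path, -0.29 e, is more negative than that at the transition state of the substituted carbon at terminal nitrogen path, -0.22 e.

Does the barrier go along with the charge on N1 at the transition state?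

In this pair the lower barrier in electronic energy above the separated molecules at ωB97M-V/def2-TZVP//B3LYP-D3(BJ)/def2-SVP in the gas phase goes with the more negative charge on N1 at the transition state.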